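On seeing `c1c2c(sc(NC(=O)[c:1]3c(O)cc[c:5](O)[cH:9]3)n2)cc(O)c1.[CH3:4]>>c12cc(ccc2nc(NC([C:1]2[C@H:9]([CH3:4])[C:5](C=CC=2O)O)=O)s1)O` the forecaster thought that the ring would pay with its aromatic stabilization and that the new carbon-carbon bond would more than repay that cost. The drawing shows an attack of a small carbon radical on a ring carbon of a six-membered aromatic ring.

As drawn, C9 carries a hydrogen and lies between C1, which carries the amide group, and C5, which carries a hydroxyl group. The methyl carbon C4 is bonded to C9 in the product, where C9-C5 and C1-C9 are drawn as single bonds and the unpaired electron is drawn on C5.

The forecaster expected the unpaired electron to lie mainly on C1, C5 and the ring carbon para to C9. It reasoned that the amide carbonyl should take up spin at C1 and that the hydroxyl lone pairs should help at C5. The forecaster concluded that the electronic barrier should fall below that for plain benzene. It assumed that polar effects would be small for a nearly neutral methyl radical. It judged that the two flanking substituents would add only slight hindrance at a carbon bearing only hydrogen. The forecaster argued that joining two species into one would lose translational and rotational entropy, and that this loss should add to the free energy barrier. The forecaster reasoned that a step repaying its cost in this manner should have an early, reactant-like transition state. Such a transition state would leave the forming C9-C4 bond long.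

For the numbers, the zero is the isolated molecules, in gas-phase free energy (1 atm, 298 K, low modes treated after Grimme). A neural network potential named OrbMol v2 provided structures and energies.

The overall energy change of the step is a -10.5 kcal/mol reaction energy, between the separate, relaxed molecules of the two sides. The height of the step comes out as a 16.6 kcal/mol barrier. The blind forecast of 16.0 kcal/mol for the barrier ended up 0.6 kcal/mol too low. The path began from one initial conformer.

The geometries speak to the ring around the attacked carbon. On one side of C9 the calculation gives C9-C5 at 1.38 Å at the path's reactant end, C9-C5 at 1.40 Å at the transition state and C9-C5 at 1.49 Å at the product end of the path. On the other side stand C1-C9 at 1.40 Å in the path's first minimum, C1-C9 at 1.42 Å at the transition state and C1-C9 at 1.51 Å at the path's end.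

The new bond remains to be read. The optimised structures have C9-C4 of length 1.55 Å at the path's end and C9-C4 at 2.26 Å at the transition state. The guess of 2.30 Å for C9-C4 lay 0.04 Å too long. The potential imitates ωB97M-V with def2-TZVPD. To match DFT on similar steps, the energy of the separated reactants was raised by four tenths of a kcal/mol.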